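`COC(=O)C[N+:4](=[CH2:8])[O-:3].COCC[C:7]#[CH:6]`

Both reactions start from the same nitrone, `COC(=O)C[N+:4](=[CH2:8])[O-:3]`, whose methylene end C8 and oxygen O3 are the two reacting termini; the ester-bearing chain sits on N4, between them. The partner is a terminal alkyne with its unsubstituted carbon C6 and its inner carbon C7, in `COCC[C:7]#[CH:6]` for the methoxymethyl member and in `c1cc(C[C:7]#[CH:6])co1` for the 3-furyl member. For the methoxymethyl member the reaction as drawn is `COC(=O)C[N+:4](=[CH2:8])[O-:3].COCC[C:7]#[CH:6]>>COCC[C:7]1=[CH:6][CH2:8][N:4](CC(=O)OC)[O:3]1`. Two bonds form, C8-C6 and O3-C7, and a five-membered ring closes through O3, N4, C8, C6 and C7. In that ring C8-N4 drops to a single bond, and C6-C7, drawn triple in the alkyne, is drawn double in the product. The one change lies in the group on the methylene attached to C7: methoxymethyl in one member, 3-furyl in the other. It stands one saturated carbon away from an atom that gains a bond.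

The forecaster reasoned that this saturated carbon would cut off conjugation between either group and the alkyne. It expected only an inductive pull and through-space contact to remain. The forecaster thought that the furyl arm would pull slightly more strongly on the alkyne and that C7 would then be a little more open to O3. It reasoned that the flat ring might also offer a weak contact with the nitrone and its ester chain, while the flexible ether chain would offer less of this. The forecaster expected a slightly lower barrier for the 3-furyl member by a small margin, since the group would be insulated from C7.

Unless the sentence names something else, read every energy as electronic energy at ωB97M-V/def2-TZVP on geometries from B3LYP-D3(BJ)/def2-SVP in the gas phase and every barrier as measured from the separated molecules. As to the order of the two members, the blind forecast that the 3-furyl member would have the lower barrier holds: the barrier in electronic energy above the separated molecules at ωB97M-V/def2-TZVP//B3LYP-D3(BJ)/def2-SVP in the gas phase for the 3-furyl member, 8.3 kcal/mol, is lower than that for the methoxymethyl member, 9.5 kcal/mol. The size of the difference is a separate question: the blind forecast of 0.8 kcal/mol for the gap by which the 3-furyl member would lie below the other, both barriers taken in electronic energy above the separated molecules at ωB97M-V/def2-TZVP//B3LYP-D3(BJ)/def2-SVP in the gas phase, came out 0.4 kcal/mol too small, which counts as a hit. In the calculation, the barrier in electronic energy above the separated molecules at ωB97M-V/def2-TZVP//B3LYP-D3(BJ)/def2-SVP in the gas phase of the 3-furyl member lies 1.2 kcal/mol below that of the methoxymethyl member.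

The varied group stands on the C7 side of the alkyne. O3-C7 is the bond to ask about, and then C8-C6 at the other alkyne carbon. Bond orders are Wiberg bond orders in the IAO basis, at B3LYP-D3(BJ)/def2-SVP. Looking at each transition state in turn for these two bonds, the two members are about the same in the C8-C6 distance, the O3-C7 distance, the mean share of their change in bond order that the two forming bonds have made and the synchronicity, all at the transition state. For the position of the saddle point on the path, the transition state is early in both members. At the product end of the path, the reaction energy in electronic energy between the separate, relaxed molecules of the two sides at ωB97M-V/def2-TZVP//B3LYP-D3(BJ)/def2-SVP in the gas phase for the 3-furyl member, -56.8 kcal/mol, is lower than that for the methoxymethyl member, -54.7 kcal/mol. The same two transition states also have a second pair of barriers: the barrier in electronic energy above the separated molecules at B3LYP-D3(BJ)/def2-SVP in the gas phase for the methoxymethyl member, 2.5 kcal/mol, and that for the 3-furyl member, 1.6 kcal/mol, are about the same.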